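Student: What happens, bond by bond, when this ring carbon gives up both of its hydrogens as a hydrogen molecule?

Tutor: Let us start at the reactant end of the path, with every bond still as drawn. The reactant is `C[C@@H]1O[C@H](C)[O:3][CH2:9]1`, a five-membered ring that holds two oxygen atoms and carries two methyl groups. C9 is the one methylene carbon of that ring. It is bonded to the ring oxygen O3, to the neighbouring ring carbon, and to the two hydrogens H9a and H9b. The whole change reads `C[C@@H]1O[C@H](C)[O:3][CH2:9]1>>C[C@@H]1O[C@H](C)[O+:3]=[C-:9]1.[H][H]`. On the product side we find `C[C@@H]1O[C@H](C)[O+:3]=[C-:9]1`, where C9 is drawn with a negative formal charge and O3 with a positive one, and beside it `[H][H]`.

Now list what the drawings demand. C9-H9a breaks. C9-H9b breaks. H9a-H9b forms. Both hydrogens leave from the same carbon, so the reacting atoms C9, H9a and H9b make up a ring of three atoms at the transition state. The drawings also show that C9-O3 gains double-bond character.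

That leaves several questions open. How high is the climb? Where along the way does the transition state lie? Where do the two hydrogens stand relative to C9 and to each other at a given point? Does the path have any stop on the way?

We need two conventions to follow the atoms. On energies, barriers are counted from the minimum at the reactant end of the path; unless something else is named they are given in electronic energy, in the gas phase, at B3LYP-D3(BJ)/def2-SVP. On bonding, bond orders are Wiberg bond orders in the IAO basis.

Walk forward and look at the triangle of C9, H9a and H9b, asking how long each of its three sides is. The calculation finds that 26% into the stretch of the path in which the bonds change, the electronic energy at B3LYP-D3(BJ)/def2-SVP in the gas phase stands at 80.3 kcal/mol above the minimum at the reactant end of the path; H9a-H9b is 1.12 Å long (bond order 0.18), C9-H9a is 1.68 Å long (0.65), C9-H9b is 1.16 Å long (0.75).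

Next, where is the top? According to the calculation, the transition state lies at 40% of the stretch of the path in which the bonds change. As for its character, judged by how far the bond changes have come, the transition state is central. There is one statement about the bonds at that place: the calculation finds that C9-H9b and H9a-H9b are about equally far along at the transition state. On the question of a stop, the path has a single stage.

How high is that top? For the climb the calculation gives a barrier of 83.8 kcal/mol in electronic energy above the minimum at the reactant end of the path at B3LYP-D3(BJ)/def2-SVP in the gas phase. A second treatment on the same geometry gives a barrier of 87.6 kcal/mol in electronic energy above the minimum at the reactant end of the path at ωB97M-V/def2-TZVP//B3LYP-D3(BJ)/def2-SVP in the gas phase.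

Each bond also has a midpoint of its own change. The calculation finds that C9-H9a reaches half of its change at 39% of the stretch of the path in which the bonds change, and that C9-H9b reaches half of its change at 45% of that stretch. For the new bond, H9a-H9b reaches half of its change at 46% of that stretch.

Finally, go to the product end and look at the same triangle again: the two distances from C9 to the hydrogens, the distance between the hydrogens, and the energy that remains. There the calculation finds that 99% into the stretch of the path in which the bonds change, the electronic energy at B3LYP-D3(BJ)/def2-SVP in the gas phase stands at 73.3 kcal/mol above the minimum at the reactant end of the path; H9a-H9b is 0.77 Å long (bond order 0.93), C9-H9a is 2.64 Å long (0.05), C9-H9b is 2.03 Å long (0.07).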